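The ring in which the bonds change holds five reacting atoms at the saddle point of `[N-:2]=[N+:6]=[O:5].C[C:1]#[C:8]c1ccccc1F>>C[c:1]1[o:5][n:6][n:2][c:8]1-c1ccccc1F`: O5, N6, N2, C8 and C1. As drawn, from left to right, this step is a 1,3-dipolar cycloaddition of nitrous oxide to an alkyne. In the drawn nitrous oxide the chain runs N2, N6, O5, with a formal positive charge on N6 and a formal negative charge on N2. The alkyne carries a methyl group on C1 and a fluorophenyl group on C8. Two new bonds form: O5-C1 closes one side of the new ring and N2-C8 closes the other. The links O5-N6, N6-N2 and C1-C8 remain as ring bonds in the product, `C[c:1]1[o:5][n:6][n:2][c:8]1-c1ccccc1F`, which is a five-membered ring with the methyl group on C1 and the fluorophenyl group on C8.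

The saddle point and the minima on both sides were optimised at B3LYP-D3(BJ)/def2-SVP; every other level here is a single point on those geometries. How high is the barrier at each level? What is the reaction energy at each? And how far does each barrier lie from the barrier at the level of the geometries?

Unless the sentence names something else, read every energy as electronic energy at B3LYP-D3(BJ)/def2-SVP in the gas phase and every barrier as measured from the separated molecules. The starting point is a barrier of 25.7 kcal/mol above the separated molecules, in electronic energy at B3LYP-D3(BJ)/def2-SVP in the gas phase. Among the single points, a change of basis set brings a barrier of 23.6 kcal/mol above the separated molecules, in electronic energy at B3LYP-D3(BJ)/6-31G(d)//B3LYP-D3(BJ)/def2-SVP in the gas phase. A different basis set yields a barrier of 28.8 kcal/mol above the separated molecules, in electronic energy at B3LYP-D3(BJ)/def2-TZVP//B3LYP-D3(BJ)/def2-SVP in the gas phase. A change of both functional and basis set brings a barrier of 30.6 kcal/mol above the separated molecules, in electronic energy at M06-2X/6-311+G(d,p)//B3LYP-D3(BJ)/def2-SVP in the gas phase.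

For the step as a whole, the calculation arrives at a reaction energy of -42.0 kcal/mol between the separate, relaxed molecules of the two sides, in electronic energy at B3LYP-D3(BJ)/def2-SVP in the gas phase. The first of the single points returns a reaction energy of -46.6 kcal/mol between the separate, relaxed molecules of the two sides, in electronic energy at B3LYP-D3(BJ)/6-31G(d)//B3LYP-D3(BJ)/def2-SVP in the gas phase. The second returns a reaction energy of -36.8 kcal/mol between the separate, relaxed molecules of the two sides, in electronic energy at B3LYP-D3(BJ)/def2-TZVP//B3LYP-D3(BJ)/def2-SVP in the gas phase. The third comes to a reaction energy of -43.1 kcal/mol between the separate, relaxed molecules of the two sides, in electronic energy at M06-2X/6-311+G(d,p)//B3LYP-D3(BJ)/def2-SVP in the gas phase.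

Now the barriers again, each set against the level of the geometries. For the first single point, from B3LYP-D3(BJ)/def2-SVP to B3LYP-D3(BJ)/6-31G(d)//B3LYP-D3(BJ)/def2-SVP the barrier, counted from the separated molecules, falls by 2.1 kcal/mol; both barriers are in electronic energy in the gas phase. For the second, from B3LYP-D3(BJ)/def2-SVP to B3LYP-D3(BJ)/def2-TZVP//B3LYP-D3(BJ)/def2-SVP the barrier, counted from the separated molecules, rises by 3.1 kcal/mol; both barriers are in electronic energy in the gas phase. For the third, from B3LYP-D3(BJ)/def2-SVP to M06-2X/6-311+G(d,p)//B3LYP-D3(BJ)/def2-SVP the barrier, counted from the separated molecules, rises by 4.9 kcal/mol; both barriers are in electronic energy in the gas phase.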